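In `C[C:5]1=[C:6](c2ccc(C(F)(F)F)cc2)[CH2:7][C:9](=O)[O:1][CH2:8]1>>C[C:5]([C:6](c1ccc(C(F)(F)F)cc1)=[CH2:7])=[CH2:8].O=[C:9]=[O:1]`, C7-C9 breaks and C8-O1 breaks. The reactant is a six-membered ring that runs through C5, C6, C7, C9, O1 and C8 in that order, with a carbonyl oxygen on C9, so these two cuts open the ring at two places. O1-C9 rises to a double bond, and C9 leaves with both of its oxygens as carbon dioxide. In the remaining chain of four carbons, C7-C6 rises to a double bond, C5-C8 rises to a double bond, and C6-C5 drops to a single bond. The methyl group on C5 and the aryl ring with its trifluoromethyl group on C6 stay where they are drawn. As drawn, from left to right, this step is a retro-hetero-Diels-Alder loss of carbon dioxide from a 3,6-dihydro-2-pyranone to a diene.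

The saddle point and the minima on both sides were optimised at B3LYP-D3(BJ)/def2-SVP in the gas phase, and every other level named here is a single point on those structures. Two matters are open. How high does the saddle point stand above the reactant, and which side of the equation lies lower in energy? And how far do these numbers differ from one level to another? Energies are given in electronic energy at B3LYP-D3(BJ)/def2-SVP in the gas phase, unless something else is named, and a barrier is counted from the reactant at its lowest located minimum.

At the level of the optimisation itself, the calculation finds a barrier of 38.7 kcal/mol in electronic energy above the reactant at its lowest located minimum at B3LYP-D3(BJ)/def2-SVP in the gas phase. For the two sides of the equation there is a reaction energy in electronic energy between the separate, relaxed molecules of the two sides at B3LYP-D3(BJ)/def2-SVP in the gas phase that comes to 4.0 kcal/mol.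

The next level keeps the functional of the optimisation and brings another basis set. What does the barrier come to there? On those geometries the calculation yields a barrier of 37.2 kcal/mol in electronic energy above the reactant at its lowest located minimum at B3LYP-D3(BJ)/6-31G(d)//B3LYP-D3(BJ)/def2-SVP in the gas phase. Beside it stands a reaction energy in electronic energy between the separate, relaxed molecules of the two sides at B3LYP-D3(BJ)/6-31G(d)//B3LYP-D3(BJ)/def2-SVP in the gas phase that comes to 4.7 kcal/mol. Set against B3LYP-D3(BJ)/def2-SVP, B3LYP-D3(BJ)/6-31G(d)//B3LYP-D3(BJ)/def2-SVP lowers the barrier, counted from the reactant at its lowest located minimum, by 1.4 kcal/mol, both in electronic energy in the gas phase.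

A second functional enters at the level after that, which keeps the basis set of the optimisation. On the same geometries the step has a barrier of 44.3 kcal/mol in electronic energy above the reactant at its lowest located minimum at PBE0-D3(BJ)/def2-SVP//B3LYP-D3(BJ)/def2-SVP in the gas phase. For the two sides it comes with a reaction energy in electronic energy between the separate, relaxed molecules of the two sides at PBE0-D3(BJ)/def2-SVP//B3LYP-D3(BJ)/def2-SVP in the gas phase that comes to 11.2 kcal/mol. Set against B3LYP-D3(BJ)/def2-SVP, PBE0-D3(BJ)/def2-SVP//B3LYP-D3(BJ)/def2-SVP raises the barrier, counted from the reactant at its lowest located minimum, by 5.6 kcal/mol, both in electronic energy in the gas phase.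

The remaining level brings another functional and another basis set at once. Again on those geometries, the step has a barrier of 45.5 kcal/mol in electronic energy above the reactant at its lowest located minimum at M06-2X/6-311+G(d,p)//B3LYP-D3(BJ)/def2-SVP in the gas phase. For the two sides it comes with a reaction energy in electronic energy between the separate, relaxed molecules of the two sides at M06-2X/6-311+G(d,p)//B3LYP-D3(BJ)/def2-SVP in the gas phase that comes to 2.8 kcal/mol. Set against B3LYP-D3(BJ)/def2-SVP, M06-2X/6-311+G(d,p)//B3LYP-D3(BJ)/def2-SVP raises the barrier, counted from the reactant at its lowest located minimum, by 6.8 kcal/mol, both in electronic energy in the gas phase.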